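In `C=CC[N+:8](=[CH2:4])[O-:3].CC[C:1]#[CH:6]>>C=CC[N:8]1[CH2:4][CH:6]=[C:1](CC)[O:3]1` the bonds that have to be made are C4-C6 and O3-C1, and the drawing shows no bond broken outright. The step drawn here, read from left to right, is a 1,3-dipolar cycloaddition of a nitrone to an alkyne. The nitrone `C=CC[N+:8](=[CH2:4])[O-:3]` carries a methylene end at C4, doubly bonded to N8, and an allyl group on N8; N8 bears the formal positive charge and O3 the formal negative charge. The alkyne `[CH:6]#[C:1]CC` has a terminal carbon, C6, with one hydrogen, and an inner carbon, C1, with an ethyl group. The product side holds one molecule, `C=CC[N:8]1[CH2:4][CH:6]=[C:1](CC)[O:3]1`, a five-membered ring of N8, C4, C6, C1 and O3 that carries no formal charges. The new bond C4-C6 joins the methylene carbon to the hydrogen-bearing alkyne carbon, and the new bond O3-C1 joins the oxygen to the ethyl-bearing alkyne carbon. C4-N8 drops to a single bond. The triple bond C6-C1 drops to a double bond, the one double bond of the ring. C1 is at once a carbon of that double bond and the bearer of O3 and the ethyl group. N8 has three single bonds in the product, to C4, to O3 and to the allyl group. One set of geometries, optimised at B3LYP-D3(BJ)/def2-SVP, serves both levels; electronic energies in the gas phase are used throughout; by reaction energy is meant the difference between the separate, relaxed molecules of the two sides. For this step the calculation gives a reaction energy of -52.5 kcal/mol at B3LYP-D3(BJ)/def2-SVP and of -44.6 kcal/mol at B3LYP-D3(BJ)/def2-TZVP; the shift is +7.9 kcal/mol. Over 416 counted steps of this class, the shift has its median at +7.6 kcal/mol; +6.4 kcal/mol to +8.9 kcal/mol holds eight of ten; this step is among those counted and lies inside that span. With a further step of this class in hand, add 7.6 kcal/mol to the value at B3LYP-D3(BJ)/def2-SVP, and the result estimates its reaction energy at B3LYP-D3(BJ)/def2-TZVP, usually to within 1.3 kcal/mol (how far the span above reaches from its median); what the margin covers is the shift's spread among the counted steps, not the error of either level. For this step the rule yields -52.5 kcal/mol plus 7.6 kcal/mol, that is -44.9 kcal/mol; the calculation at B3LYP-D3(BJ)/def2-TZVP has -44.6 kcal/mol; the difference, 0.3 kcal/mol, is inside the margin.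

How often such an estimate holds was counted on some computed cases of the class; for further cases it may hold less often.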